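Across `N#Cc1cccc(/[CH:7]=[CH:5]/[CH2:1][O:2][C:6](C(Cl)(Cl)Cl)=[NH:4])c1>>N#Cc1cccc([C@H:7]([CH:5]=[CH2:1])[NH:4][C:6](C(Cl)(Cl)Cl)=[O:2])c1`, one bond has to be made, N4-C7, and one has to be broken, O2-C1. The step drawn here, read from left to right, is a [3,3]-sigmatropic rearrangement of an allylic imidate to an amide (the Overman type). The reactant is an imidate in which O2 links the imidate carbon C6 to the methylene carbon C1. C6 carries a trichloromethyl group, has a single bond to O2 and a double bond to N4, and N4 bears one hydrogen. C1 is attached to C5, and C5 and C7 share a trans double bond. Each of these two alkene carbons bears one hydrogen, and C7 also carries a phenyl ring with a cyano group at the meta position. The reactant has no stereocentre. The product is an amide, and in it C6 bears the trichloromethyl group, the carbonyl oxygen O2 and the amide nitrogen N4. C6-O2 rises to a double bond, and N4-C6 drops to a single bond. N4 has bonds to two carbons in the product, C6 and C7, and bears one hydrogen. In the three-carbon chain, C5-C7 drops to a single bond and C1-C5 rises to a double bond, which makes C1 the methylene end of a vinyl group attached to C7. C7 is a stereocentre in the product: it bears one hydrogen, the cyano-substituted phenyl ring, N4 and C5, and the product is drawn as one enantiomer with a defined configuration. Each reaction energy is taken between the reactant and the product, each at its lowest located minimum; one set of geometries, optimised at B3LYP-D3(BJ)/def2-SVP, serves both levels; electronic energies in the gas phase are used throughout. From B3LYP-D3(BJ)/def2-SVP to B3LYP-D3(BJ)/def2-TZVP this step's reaction energy goes from -15.5 kcal/mol to -13.7 kcal/mol: a shift of +1.8 kcal/mol. Within the class, over 279 counted steps, the median shift is +1.6 kcal/mol and eight of ten fall between +0.6 kcal/mol and +2.5 kcal/mol; among those counted, this step lies inside that span. For a further step of this class, add 1.6 kcal/mol to its reaction energy at B3LYP-D3(BJ)/def2-SVP to estimate the one at B3LYP-D3(BJ)/def2-TZVP, with a margin of 1.0 kcal/mol, that span's farthest reach from its median; that margin is on the change of level alone. For this step the rule yields -15.5 kcal/mol plus 1.6 kcal/mol, that is -13.9 kcal/mol; at B3LYP-D3(BJ)/def2-TZVP the calculation gives -13.7 kcal/mol; the difference, 0.2 kcal/mol, is inside the margin.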